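What does this step do to its bonds, and what barrier does it have in two kinds of calculation?

Start from the drawing: `Clc1ccc([C@@H:6]2[CH:3]=[CH:4][CH2:1][N:8]=[N:9]2)cc1>>Clc1ccc(/[CH:6]=[CH:3]\[CH:4]=[CH2:1])cc1.[N:8]#[N:9]`. The step drawn here, read from left to right, is a retro-Diels-Alder loss of dinitrogen from a 3,6-dihydropyridazine to a diene.

The reactant `Clc1ccc([C@@H:6]2[CH:3]=[CH:4][CH2:1][N:8]=[N:9]2)cc1` is a six-membered ring of four carbons and two nitrogens, running C6, C3, C4, C1, N8, N9 and back to C6. C6 carries one hydrogen and a para-chlorophenyl group, and it is the one stereocentre of the molecule. C1 is a plain methylene, with two hydrogens and no other substituent. These two saturated carbons flank the nitrogen pair: N9 is bonded to C6 and N8 is bonded to C1. N8-N9 is drawn as a double bond, and neither nitrogen has a substituent. On the other side of the ring lie C3 and C4, each with one hydrogen, joined by the ring's carbon-carbon double bond.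

Now take the changes around the ring. C6-N9 breaks and C1-N8 breaks, and these are the two bonds lost. No new bond joins atoms that were apart in the reactant. N8-N9 rises to a triple bond, and the pair leaves as dinitrogen, `N#N`, bonded to nothing else. C3-C4 drops to a single bond, while C6-C3 and C4-C1 each rise to a double bond. The ring has opened into the diene `[CH2:1]=[CH:4]/[CH:3]=[CH:6]\c1ccc(Cl)cc1`: C6 is now an alkene carbon bearing the aryl group and one hydrogen, C1 is a terminal methylene, and the aryl group and C4 stand cis across C6-C3.

Gas phase, electronic energies, barriers from the reactant at its lowest located minimum; the geometries come from B3LYP-D3(BJ)/def2-SVP. Between B3LYP/def2-SVP and B3LYP-D3(BJ)/def2-SVP this step's barrier moves by -0.4 kcal/mol: from 9.0 kcal/mol to 8.6 kcal/mol. Its class, 326 steps computed alike, has a median of -0.2 kcal/mol for that change, with eight of ten from -0.8 kcal/mol to +0.4 kcal/mol: this step lies inside that span. The class's median move, -0.2 kcal/mol, is small: what counts on a next step of this class computed alike is the allowance: the barrier at B3LYP/def2-SVP with the median added came within 0.6 kcal/mol of the barrier at B3LYP-D3(BJ)/def2-SVP in eight of ten or more of these steps. On this step itself 9.0 kcal/mol with the median added gives 8.8 kcal/mol, 0.2 kcal/mol from the 8.6 kcal/mol at B3LYP-D3(BJ)/def2-SVP: within that allowance.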